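The cyanomethyl member: `CC(=O)[C:1](C)=[N+:8]=[N-:6].N#CC[C:7]#[CH:4]>>CC(=O)[C@@:1]1(C)[N:8]=[N:6][CH:4]=[C:7]1CC#N`. The 4-pyridyl member: `CC(=O)[C:1](C)=[N+:8]=[N-:6].c1cc([C:7]#[CH:4])ccn1>>CC(=O)[C@@:1]1(C)[N:8]=[N:6][CH:4]=[C:7]1c1ccncc1`. The two reactions shown share their class: either one, taken from left to right as drawn, is a 1,3-dipolar cycloaddition of a diazo compound to an alkyne.

Same in both: the left-hand side holds the same diazo compound, with C1 carrying a methyl group and an acetyl group. C1 is double-bonded to N8, and N8 is double-bonded to the end atom N6. N8 has a formal plus charge and N6 a formal minus charge. Its partner on the left is a terminal alkyne in each member, with C7 triple-bonded to C4 and a hydrogen on C4. The right-hand side is one molecule per member, with no formal charges, built on a ring of five atoms: C1, N8, N6, C4 and C7. It has two bonds that the left-hand side has not: the new bonds C1-C7 and N6-C4. No bond between two atoms is gone outright. C1-N8 drops to a single bond, and C7-C4 is triple on the left and double on the right.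

The one changed group stands on C7. In the cyanomethyl member it is a methylene carbon bearing a cyano group. In the 4-pyridyl member it is a pyridine ring, joined through the ring carbon opposite its nitrogen. On both sides of each reaction this group is bonded directly to C7, an atom whose bonds change: an alkyne carbon on the left, the ring carbon between C1 and C4 on the right.

Lower means further towards the negative; at 1.0 kcal/mol or less apart, two reaction energies are too close to call; one definition serves both members: right-hand side less left-hand side, taken between the separate, relaxed molecules of the two sides; the four numbers rest on the structures optimised at B3LYP-D3(BJ)/def2-SVP; what is compared throughout is the electronic reaction energy in the gas phase. Taken at M06-2X/def2-TZVP, the reaction energy is -47.1 kcal/mol in the cyanomethyl member's case and -44.4 kcal/mol in the 4-pyridyl member's, so that the cyanomethyl member lies 2.7 kcal/mol lower. The reaction energies at ωB97M-V/def2-TZVP are -52.6 kcal/mol (the cyanomethyl member) and -49.9 kcal/mol (the 4-pyridyl member): a difference of 2.7 kcal/mol, and the cyanomethyl member lies lower. The difference, the 4-pyridyl member's reaction energy less the cyanomethyl member's, is itself a reaction energy: that of a formal exchange, the 4-pyridyl member's reaction run forwards and the cyanomethyl member's run backwards. The step from M06-2X/def2-TZVP to ωB97M-V/def2-TZVP changes the reaction energy of the cyanomethyl member by -5.5 kcal/mol and that of the 4-pyridyl member by -5.5 kcal/mol; the difference is +2.7 kcal/mol both times: unchanged to the tenth. Within the class (329 counted pairs from 315 reactions), this change of level shifts a reaction energy by 5.1 kcal/mol and the difference within a pair by 0.4 kcal/mol, median sizes; in eight pairs out of ten the difference changes by at most 0.7 kcal/mol; of 261 pairs with a lower member at M06-2X/def2-TZVP, that member is still the lower at ωB97M-V/def2-TZVP in 254, the other one in none, and the call is too close in 7; this pair is part of that count. Given a further pair from this class, take the difference as it stands at M06-2X/def2-TZVP and use that value at ωB97M-V/def2-TZVP: eight pairs out of ten stay within 0.7 kcal/mol; the lower member stays the lower in 254 of 261 pairs that can be ranked; one reaction energy alone shifts by 5.1 kcal/mol in the median, at least double the 0.4 kcal/mol of a difference; the 0.7 kcal/mol reflects how the differences scatter, not how accurate either level is. The rule holds exactly here: the difference is the same to the tenth at both settings; and the cyanomethyl member keeps the lower reaction energy from M06-2X/def2-TZVP to ωB97M-V/def2-TZVP.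

How often such an estimate holds was counted on some computed cases of the class; for further cases it may hold less often.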